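We start at the reactant end of the path, with the whole reaction written out in front of us: `C[C@@H:8]1[O:6][CH:1]=[C:7]1C(=O)C(F)(F)F>>C/[CH:8]=[C:7](\C(=O)C(F)(F)F)[CH:1]=[O:6]`. Take the left side first and read it atom by atom with me. You see a four-membered ring made of O6, C1, C7 and C8. O6 is the only heteroatom in that ring, and it is bonded to both C1 and C8. C8 carries the methyl group and one hydrogen, and it is a stereocentre. C1 carries one hydrogen. C7 carries the trifluoroacetyl group, and the ring's double bond joins C1 to C7.

Now move your eye to the right side. The ring is gone, and you have an open chain. O6 is bonded to C1 alone, as the oxygen of an aldehyde group. C8 still holds its methyl group, and C7 still holds the trifluoroacetyl group. Compare the two drawings and you can list the changes for yourself. O6-C8 breaks. O6-C1 rises to a double bond. C7-C8 rises to a double bond. C1-C7 drops to a single bond. That makes four bonds to watch, and only one of them is lost outright.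

The step drawn here, read from left to right, is a four-electron ring opening of a 2H-oxete.

Two conventions apply from here on. Unless something else is named, an energy here is an electronic energy at B3LYP-D3(BJ)/def2-SVP in the gas phase, and a barrier is counted from the minimum at the reactant end of the path. The bond orders are of Wiberg's kind, in the IAO basis.

Now put your finger on O6-C8, the bond that breaks: at 3% of the stretch of the path in which the bonds change the electronic energy at B3LYP-D3(BJ)/def2-SVP in the gas phase is 7.6 kcal/mol above the minimum at the reactant end of the path, with O6-C8 at 1.61 Å (bond order 0.82).

In how many stages do the four bonds change? Along the path the bonds change in one stage.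

Where does the transition state lie? The transition state lies at 54% of the stretch of the path in which the bonds change, and judged by how far the bond changes have come, the transition state is central.

When does O6-C8 reach the midpoint of its change? O6-C8 reaches half of its change at 53% of the stretch of the path in which the bonds change.

And where do you find O6 and C8 at the saddle point? At 54% of the stretch of the path in which the bonds change the electronic energy at B3LYP-D3(BJ)/def2-SVP in the gas phase is 19.3 kcal/mol above the minimum at the reactant end of the path, with O6-C8 at 2.03 Å (bond order 0.46).

How high is the barrier, then? The climb comes out as a 19.3 kcal/mol barrier in electronic energy above the minimum at the reactant end of the path at B3LYP-D3(BJ)/def2-SVP in the gas phase, with a 22.4 kcal/mol barrier in electronic energy above the minimum at the reactant end of the path at ωB97M-V/def2-TZVP//B3LYP-D3(BJ)/def2-SVP in the gas phase right beside it.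

Return to O6-C8 for the last look: at 99% of the stretch of the path in which the bonds change the electronic energy at B3LYP-D3(BJ)/def2-SVP in the gas phase is 8.3 kcal/mol above the minimum at the reactant end of the path, with O6-C8 at 2.35 Å (bond order 0.11). At 99% of that stretch the path is not yet at its end: the energy there lies 25.5 kcal/mol above the minimum at the product end of the path. The calculation gives a -17.2 kcal/mol reaction energy in electronic energy between the minima at the two ends of the path at B3LYP-D3(BJ)/def2-SVP in the gas phase.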